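Start with what sits around the reacting atoms in `C[S@:5](=[O:7])[CH2:2]/[CH:6]=[CH:9]/Cc1ccccc1>>C[S:5][O:7][C@H:9](Cc1ccccc1)[CH:6]=[CH2:2]`. On the left, S5 carries a methyl group and the oxygen O7, and it is joined to the methylene end C2. C2 is bonded to C6, and a double bond runs from C6 to C9. C9 carries the benzyl group, and the phenyl ring of that group takes no part in the bond changes as drawn. On the right, O7 links S5 to C9, and C6 and C2 make up a terminal vinyl group on C9.

As drawn, from left to right, this step is a [2,3]-sigmatropic rearrangement of an allylic sulfoxide or selenoxide (the Mislow-Evans type).

Reading the drawing bond by bond, C9-O7 forms and C2-S5 breaks. C6-C2 rises to a double bond, while C9-C6 and S5-O7 each drop to a single bond. The reacting atoms S5, O7, C9, C6 and C2 form a ring of five atoms at the transition state.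

What would one expect from these structures? The forecaster reasoned that the electrons would reorganize around the ring with no charge building up, and that substituent effects should stay small. It thought the benzyl group on C9 would add a small cost against the methyl group on sulfur. It reasoned that the same group would also help any partial positive character at C9, and that the two effects would largely cancel. The forecaster argued that trading a carbon-sulfur bond and a strong sulfur-oxygen double bond for a carbon-oxygen bond and a weaker sulfur-oxygen single bond should cost energy. A terminal alkene in place of a substituted one should make the product less stable still. The forecaster concluded that the reaction would be uphill.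

The level is ωB97M-V/def2-TZVP//B3LYP-D3(BJ)/def2-SVP in the gas phase and the energies are given in electronic energy, unless something else is named; a barrier is counted from the reactant at its lowest located minimum.

How high is the climb? The calculation arrives at a barrier in electronic energy above the reactant at its lowest located minimum at ωB97M-V/def2-TZVP//B3LYP-D3(BJ)/def2-SVP in the gas phase that comes to 23.3 kcal/mol. The blind forecast of 24.0 kcal/mol for the barrier in electronic energy above the reactant at its lowest located minimum at ωB97M-V/def2-TZVP//B3LYP-D3(BJ)/def2-SVP in the gas phase was 0.7 kcal/mol too high, which counts as a hit.

Now keep the geometries and change the method. On the geometries optimised at B3LYP-D3(BJ)/def2-SVP, the saddle point's and those of the minima on both sides, the barrier in electronic energy above the reactant at its lowest located minimum in the gas phase comes to 11.0 kcal/mol at B3LYP-D3(BJ)/def2-SVP, 17.5 kcal/mol at M06-2X/6-311+G(d,p), 24.1 kcal/mol at ωB97X-D/def2-TZVP and 23.3 kcal/mol at ωB97M-V/def2-TZVP. Set against the geometry's own level, in electronic energy in the gas phase, the change from B3LYP-D3(BJ)/def2-SVP to M06-2X/6-311+G(d,p)//B3LYP-D3(BJ)/def2-SVP raises the barrier, counted from the reactant at its lowest located minimum, by 6.5 kcal/mol. Likewise, in electronic energy in the gas phase, the change from B3LYP-D3(BJ)/def2-SVP to ωB97X-D/def2-TZVP//B3LYP-D3(BJ)/def2-SVP raises the barrier, counted from the reactant at its lowest located minimum, by 13.1 kcal/mol.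

Solvent comes last, with two continuum models for each of two solvents. Going from the gas phase to a conductor-like polarizable continuum model of acetonitrile at B3LYP-D3(BJ)/def2-SVP, in electronic energy, raises the barrier, counted from the reactant at its lowest located minimum, by 3.6 kcal/mol. With the second model of that solvent, going from the gas phase to the SMD (solvation model based on density) continuum model of acetonitrile at B3LYP-D3(BJ)/def2-SVP, in electronic energy, raises the barrier, counted from the reactant at its lowest located minimum, by 3.1 kcal/mol. Then the other solvent: going from the gas phase to a conductor-like polarizable continuum model of toluene at B3LYP-D3(BJ)/def2-SVP, in electronic energy, raises the barrier, counted from the reactant at its lowest located minimum, by 1.9 kcal/mol. Its second model completes the set: going from the gas phase to the SMD (solvation model based on density) continuum model of toluene at B3LYP-D3(BJ)/def2-SVP, in electronic energy, raises the barrier, counted from the reactant at its lowest located minimum, by 1.6 kcal/mol.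

Where does the step lead? The geometry's own level gives a reaction energy in electronic energy between the minima at the two ends of the path at B3LYP-D3(BJ)/def2-SVP in the gas phase that comes to -9.0 kcal/mol. The step ends with a reaction energy in electronic energy between the minima at the two ends of the path at ωB97M-V/def2-TZVP//B3LYP-D3(BJ)/def2-SVP in the gas phase that comes to -0.5 kcal/mol. The calculation also has a reaction energy in electronic energy between the separate, relaxed molecules of the two sides at ωB97M-V/def2-TZVP//B3LYP-D3(BJ)/def2-SVP in the gas phase that comes to -0.2 kcal/mol. The blind forecast of 5.0 kcal/mol for the reaction energy in electronic energy between the separate, relaxed molecules of the two sides at ωB97M-V/def2-TZVP//B3LYP-D3(BJ)/def2-SVP in the gas phase was 5.2 kcal/mol too high. By experiment, the equilibrium between an allylic sulfoxide and its sulfenate usually lies on the side of the sulfoxide.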